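In `C[C:3](=[C:1]=[O:6])[CH2:10]O.O=[C:2]=[NH:7]>>C/[C:3]([C:1](=[O:6])[C:2](=O)[NH2:7])=[CH:10]\O`, two bonds have to be made, C1-C2 and N7-H10, and one has to be broken, C10-H10. What is called its class here: steps of two public data sets, computed anew, whose bonds form, break and change in order between the same elements and in the same pattern as this one's.

What are the two molecules? One, `C[C:3](=[C:1]=[O:6])[CH2:10]O`, is a ketene. Its central carbon C1 is double-bonded to O6 on one side and to C3 on the other. C3 bears a methyl group and C10, and C10 is a carbon with a hydroxyl group and two hydrogens, one of them H10. The other molecule, `[NH:7]=[C:2]=O`, is isocyanic acid: C2 stands between its oxygen and N7, double-bonded to both, and N7 bears one hydrogen.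

Which atoms change partners? C1-C2 forms and joins the two molecules through their central carbons. C10-H10 breaks and N7-H10 forms, which carries H10 from C10 to N7.

Which other bonds are affected? C1-C3 drops to a single bond, C3-C10 rises to a double bond, and C2-N7 drops to a single bond. C1-O6 is drawn as a double bond on both sides of the reaction.

What is new in `C/[C:3](=[CH:10]\O)[C:1](=[O:6])[C:2]([NH2:7])=O`? The new bond C1-C2 joins a ketone carbon, C1, to an amide carbon, C2, and N7 now bears two hydrogens. C3 and C10 are now the double-bonded carbons of an enol, with the hydroxyl group on C10 and the methyl group on C3.

What do the reacting atoms look like at the saddle point? Six of the seven named atoms form a ring there, and C1-O6, a bond that changes only in its computed order, lies outside it.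

Counted from the separated molecules: electronic energies, gas phase, geometries from B3LYP-D3(BJ)/def2-SVP throughout. From M06-2X/def2-TZVP to ωB97M-V/def2-TZVP this step's barrier goes from 54.6 kcal/mol to 53.9 kcal/mol: by -0.7 kcal/mol. Over 52 steps of the class, computed alike, that change has a median of +1.4 kcal/mol; its middle eight tenths run from +0.3 kcal/mol to +2.1 kcal/mol: this step lies under the lower end of that span. A next step of this class computed alike: its barrier at M06-2X/def2-TZVP plus the class's median, give or take 1.1 kcal/mol, is what to expect at ωB97M-V/def2-TZVP: it held in eight of ten or more of these steps. On this step itself 54.6 kcal/mol with the median added gives 56.0 kcal/mol, 2.1 kcal/mol from the 53.9 kcal/mol at ωB97M-V/def2-TZVP: outside that allowance; taken as it is, the barrier at M06-2X/def2-TZVP misses that at ωB97M-V/def2-TZVP by 0.7 kcal/mol; this step is one of the 52 steps counted.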